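Which end of the azide goes to which end of the alkyne here, and how high is the barrier each way?

Start with the structures as drawn. In the azide `Clc1ccc([N:8]=[N+:7]=[N-:3])cc1`, the chlorophenyl ring sits on N8, N7 is the middle nitrogen and N3 is the terminal nitrogen. The alkyne `CC(C)[C:5]#[C:9]C` has an isopropyl group on C5 and a methyl group on C9. Each alkyne carbon can meet either end of the azide, and this gives a fork with two paths.

On path 1, `Clc1ccc([N:8]=[N+:7]=[N-:3])cc1.CC(C)[C:5]#[C:9]C>>CC(C)[c:5]1[n:3][n:7][n:8](-c2ccc(Cl)cc2)[c:9]1C`, the bonds N8-C9 and N3-C5 form. On path 2, `Clc1ccc([N:8]=[N+:7]=[N-:3])cc1.CC(C)[C:5]#[C:9]C>>CC(C)[c:5]1[n:8](-c2ccc(Cl)cc2)[n:7][n:3][c:9]1C`, the bonds N8-C5 and N3-C9 form. Each product has a ring of five atoms, made of C5, C9, N3, N7 and N8. Path 1 ends in `Cc1c(C(C)C)nnn1-c1ccc(Cl)cc1`, where the ring carbon beside the aryl-bearing nitrogen carries the methyl group. Path 2 ends in `Cc1nnn(-c2ccc(Cl)cc2)c1C(C)C`, where that ring carbon carries the isopropyl group.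

What would one expect from these structures alone? The forecaster reasoned that path 2 would force the isopropyl group next to the aryl ring as the two molecules approach. It reasoned that this would be a clear penalty for path 2. The forecaster thought that electronics would point the same way. It argued, mistakenly, that N3 would be the nucleophilic end of the azide and that N8 would accept electron density; in an azide the substituted nitrogen is the nucleophilic end and the terminal nitrogen the electrophilic one. It reasoned that the isopropyl group would be the stronger donor and that, on this mistaken view of the azide, C9 would be the better partner for N8. The forecaster expected that path 1 would have the lower barrier.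

Unless something else is named, barriers are counted from the separated molecules and given in electronic energy, in the gas phase, at ωB97M-V/def2-TZVP//B3LYP-D3(BJ)/def2-SVP. The blind forecast that path 1 would have the lower barrier does not hold: the barrier in electronic energy above the separated molecules at ωB97M-V/def2-TZVP//B3LYP-D3(BJ)/def2-SVP in the gas phase on path 2, 19.9 kcal/mol, and that on path 1, 20.1 kcal/mol, are about the same. Set side by side, the barrier in electronic energy above the separated molecules at ωB97M-V/def2-TZVP//B3LYP-D3(BJ)/def2-SVP in the gas phase of path 1 and that of path 2 lie 0.2 kcal/mol apart, which counts as about the same. Path 2 and path 1 lie too close to name a winner.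

Now follow each path to its transition state, where the reacting atoms form a ring of five atoms. For this part, by bond order is meant the Wiberg bond order in the IAO basis, by charge the IAO charge, at B3LYP-D3(BJ)/def2-SVP. The transition state is early in both paths. Taking path 1, N8-C9 has covered 18% of the way to its product bond order at the transition state of path 1, and N3-C5 has covered 25% of the way to its product bond order. Turning to path 2, N8-C5 has covered 19% of the way to its product bond order at the transition state of path 2, and N3-C9 has covered 25% of the way to its product bond order.

Next, the charges on the azide ends: the two paths are about the same in the charge on N8 and the charge on N3, all at the transition state. The alkyne carbons are the atoms to compare next. The saddle point of path 1 has a charge of -0.01 e on C9 at the transition state of path 1 and a charge of -0.06 e on C5. The saddle point of path 2 has a charge of -0.02 e on C5 at the transition state of path 2 and a charge of -0.05 e on C9.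

Now for the two products themselves: the reaction energy in electronic energy between the separate, relaxed molecules of the two sides at ωB97M-V/def2-TZVP//B3LYP-D3(BJ)/def2-SVP in the gas phase on path 2, -69.2 kcal/mol, is higher than that on path 1, -70.3 kcal/mol. One more pair of barriers can stand beside the first: the barrier in electronic energy above the separated molecules at B3LYP-D3(BJ)/def2-SVP in the gas phase on path 2, 14.0 kcal/mol, and that on path 1, 14.1 kcal/mol, are about the same.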